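We begin at the reactant end of the path, with both partners intact on the board and every bond as drawn: `CC[C:5]#[N+:9][N-:6]C.CN(C)C(=O)[C:3]#[CH:1]>>CC[c:5]1[n:9][n:6](C)[c:3](C(=O)N(C)C)[cH:1]1`.

Take the left-hand partner first. An ethyl group sits on C5, C5 is triply bonded to N9, and N9 is bonded to N6, which carries a methyl group. N9 bears the formal positive charge and N6 the formal negative one. In the right-hand partner, C1 carries the hydrogen, C3 is triply bonded to C1, and C3 also carries the carbonyl carbon of the dimethylamide group.

On the right of the arrow the two partners are one molecule, with a five-membered ring of three carbons and two nitrogens. Going round that ring we meet C5, N9, N6, C3 and C1 in turn, with the ethyl group on C5, the methyl group on N6, the dimethylamide group on C3 and the hydrogen on C1. Every atom of both partners reappears there. Two bonds form, C5-C1 and N6-C3. C5-N9 and C1-C3, each drawn triple on the left, now stand as ring bonds, and the formal charges are gone from the drawing.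

As drawn, from left to right, this step is a 1,3-dipolar cycloaddition of a nitrile imine to an alkyne.

Our job now is to walk from left to right along the path, one point at a time, and we need our terms for that. From here on, unless the sentence names something else, read every energy as electronic energy at B3LYP-D3(BJ)/def2-SVP in the gas phase and every barrier as measured from the complex of the two partners. The charges are IAO charges and the bond orders are of Wiberg's kind, in the IAO basis.

Where does the transition state lie? The transition state comes at 16% of the stretch of the path in which the bonds change. How far have the bond changes come at that point? Judged by how far the bond changes have come at the transition state, 13% on average (under 40% early, over 60% late), the transition state is early; the per cent of the stretch says where it lies on the way, which is another measure.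

And how high is this pass? The calculation gives a 5.5 kcal/mol barrier above the complex of the two partners, in electronic energy at B3LYP-D3(BJ)/def2-SVP in the gas phase. Right beside that figure we set an 8.0 kcal/mol barrier above the complex of the two partners, in electronic energy at ωB97M-V/def2-TZVP//B3LYP-D3(BJ)/def2-SVP in the gas phase.

Now we look at the atom pairs, C5 with C1 and N6 with C3. 25% of the way along the stretch of the path in which the bonds change, the electronic energy at B3LYP-D3(BJ)/def2-SVP in the gas phase lies 4.2 kcal/mol above the complex of the two partners; C5-C1 measures 2.09 Å (bond order 0.40), N6-C3 measures 2.54 Å (0.20).

Do C5-C1 and N6-C3 change together, or one after the other? Along the path C5-C1 changes before N6-C3. In numbers, C5-C1 is half changed at 38% of the stretch of the path in which the bonds change, and N6-C3 is half changed at 62% of that stretch. Along the path the bonds change in one stage.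

We now return to C5-C1 and N6-C3 on the board. 98% of the way along the stretch of the path in which the bonds change, the electronic energy at B3LYP-D3(BJ)/def2-SVP in the gas phase lies 85.9 kcal/mol below the complex of the two partners; C5-C1 measures 1.44 Å (bond order 1.25), N6-C3 measures 1.42 Å (1.18). From the point at 98% of that stretch the energy has 20.0 kcal/mol yet to fall to the minimum at the product end of the path. In the calculation the step as drawn has a reaction energy that comes to -105.9 kcal/mol between the minima at the two ends of the path, in electronic energy at B3LYP-D3(BJ)/def2-SVP in the gas phase.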